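What stands on or next to the reacting atoms in `COC(=O)[C:1]1=[C:9](c2ccco2)[C@@H:3]2O[C@H:8]1[CH:5]=[CH:6]2>>COC(=O)[c:1]1[c:9](-c2ccco2)[cH:3]o[cH:8]1.[CH:6]#[CH:5]`? The ester group stands on C1 and a furan ring on C9, attached through the ring carbon beside its oxygen, and C1 and C9 are joined by a double bond. The step drawn here, read from left to right, is a retro-Diels-Alder loss of an alkyne from a 7-oxanorbornadiene to a furan.

How is the bicyclic frame built? Six carbons form a ring, and one oxygen bridges across that ring, so two five-membered rings share the oxygen. C3 and C8 are the bridgeheads: each bears one hydrogen and the bridging oxygen. C3 is bonded to C9 and C6, and C8 to C1 and C5. C5 and C6 bear one hydrogen each and are joined by the other double bond of the frame, so this side of the ring carries no substituent.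

Which bonds break? C3-C6 breaks and C8-C5 breaks; these are the two single bonds that tie C5 and C6 to the bridgeheads. No bond forms in this step, and the bridging oxygen stays bonded to C3 and C8.

Which bonds change order? C5-C6 rises to a triple bond, and the two carbons leave as acetylene, each with its one hydrogen. In the other part of the frame, C3-C9 rises to a double bond, C1-C8 rises to a double bond, and C9-C1 drops to a single bond.

What is new in the ester product, `COC(=O)[c:1]1[cH:8]o[cH:3][c:9]1-c1ccco1`? It holds a new five-membered furan ring of the oxygen, C3, C9, C1 and C8, with the ester group on C1, the original furan ring as a substituent on C9, and one hydrogen on each of C3 and C8.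

Barriers from the reactant at its lowest located minimum, in electronic energy, in the gas phase, on geometries optimised at B3LYP-D3(BJ)/def2-SVP. From B3LYP-D3(BJ)/def2-SVP to ωB97M-V/def2-TZVP this step's barrier goes from 40.0 kcal/mol to 43.7 kcal/mol: by +3.7 kcal/mol. Among the 153 steps of its class computed alike the median move is +5.4 kcal/mol; between +3.9 kcal/mol and +7.1 kcal/mol lie eight of ten: this step lies under the lower end of that span. A next step of this class computed alike: its barrier at B3LYP-D3(BJ)/def2-SVP plus the class's median, give or take 1.7 kcal/mol, is what to expect at ωB97M-V/def2-TZVP: it held in eight of ten or more of these steps. For this step too the sum came within the allowance: 45.4 kcal/mol, 1.7 kcal/mol from its barrier at ωB97M-V/def2-TZVP.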